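`CC(C)OC(C)(C)[CH:4]=[O+:9][BH3-:5]`

A: H5-C4 has to be made and B5-H5 has to be broken in `CC(C)OC(C)(C)[CH:4]=[O+:9][BH3-:5]>>CC(C)OC(C)(C)[CH2:4][O:9][BH2:5]`. As drawn, from left to right, this step is a hydride shift from boron to carbon in the Lewis adduct of a borane and a carbonyl compound.

B: Read the left side for me, atom by atom.

A: C4 carries one hydrogen and is drawn doubly bonded to O9, which bears a formal positive charge. O9 is joined to B5, which bears a formal negative charge and holds three hydrogens, H5 among them. C4 is also joined to a carbon that carries two methyl groups and an isopropoxy group, and that part of the molecule is drawn alike on both sides of the arrow.

B: And the right side?

A: The former H5 is bonded to C4, and C4 carries two hydrogens. B5 is left with two hydrogens, C4-O9 drops to a single bond, and the drawing puts a formal charge on neither O9 nor B5. B5-O9 is drawn as a single bond on both sides of the arrow.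

B: So H5 has to pass from B5 to C4, two atoms that are both bonded to O9. Set out your terms for the numbers.

A: For the energies, the level is B3LYP-D3(BJ)/def2-SVP in the gas phase, the energies are given in electronic energy and a barrier is counted from the minimum at the reactant end of the path, unless something else is named. For the bonds, the bond orders are of Wiberg's kind, in the IAO basis.

B: Where does the transition state lie?

A: The transition state lies at 6% of the stretch of the path in which the bonds change.

B: Look at H5 there. What are its distances to C4 and to B5?

A: 6% into the stretch of the path in which the bonds change, the electronic energy at B3LYP-D3(BJ)/def2-SVP in the gas phase stands at 14.9 kcal/mol above the minimum at the reactant end of the path; H5-C4 is 2.07 Å long (bond order 0.07), B5-H5 is 1.25 Å long (0.86).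

B: Taken over both bonds, how far has the change in bond order come at the transition state?

A: The two forming and breaking bonds have made 8% of their change in bond order at the transition state, on average: by that measure (under 40% early, over 60% late) it is early; where it lies on the way, in per cent of the stretch, is another measure.

B: And how high is the barrier?

A: The path has a barrier that comes to 14.9 kcal/mol in electronic energy above the minimum at the reactant end of the path at B3LYP-D3(BJ)/def2-SVP in the gas phase. Right beside it stands a barrier that comes to 13.2 kcal/mol in electronic energy above the minimum at the reactant end of the path at ωB97M-V/def2-TZVP//B3LYP-D3(BJ)/def2-SVP in the gas phase. The path has a single stage.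

B: Go on along the path, towards the product end. What do H5-C4 and B5-H5 look like near the close of the stretch in which they change?

A: 97% into the stretch of the path in which the bonds change, the electronic energy at B3LYP-D3(BJ)/def2-SVP in the gas phase stands at 15.1 kcal/mol below the minimum at the reactant end of the path; H5-C4 is 1.11 Å long (bond order 0.88), B5-H5 is 1.99 Å long (0.05). At 97% of that stretch the path is not yet at its end: the energy there lies 22.6 kcal/mol above the minimum at the product end of the path. The step has a reaction energy of -37.7 kcal/mol in electronic energy between the minima at the two ends of the path at B3LYP-D3(BJ)/def2-SVP in the gas phase.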